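What happens to this cycloaddition when the methyl group on the diene is exchanged for fluorine?

Let us take it slowly and begin with the drawing. The methyl member runs as `C[C:9]([CH:3]=[CH2:7])=[CH2:8].O=C1C=C(Br)C(=O)[CH:2]=[CH:5]1>>C[C:9]1=[CH:3][CH2:7][C@H:2]2C(=O)C(Br)=CC(=O)[C@H:5]2[CH2:8]1`. The fluoro member starts from the diene `F[C:9]([CH:3]=[CH2:7])=[CH2:8]` and meets the same ring partner, `O=C1[CH:5]=[CH:2]C(=O)C(Br)=C1`. Look at the atoms that gain a bond. C7 and C8 are the two ends of the diene, and C2 and C5 are two ring carbons that each carry a hydrogen. Each of C2 and C5 is bonded to a carbonyl carbon, and the bromine stands on the ring's other double bond. Two bonds form, C7-C2 and C8-C5, and the new ring holds six atoms. The varied group stands on C9, one of the diene's two inner carbons. C9 gains no new bond, and it is bonded directly to C8, a carbon that does. In the product C3-C9 rises to a double bond, and C2-C5, C3-C7 and C8-C9 drop to single bonds.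

Now picture what someone would say from these structures alone. The forecaster reasoned that C9 would stay trigonal and that the group would act only electronically. The forecaster expected the methyl group to enrich the diene at C7 and C8. It reasoned that fluorine would donate through its lone pairs and withdraw by induction. The forecaster judged that the net effect of fluorine would be close to neutral or mildly deactivating. The forecaster concluded that the methyl member would have the lower barrier. The forecaster expected a moderate gap from a group on a carbon forming no new bond.

The level is ωB97M-V/def2-TZVP//B3LYP-D3(BJ)/def2-SVP in the gas phase and the energies are given in electronic energy, unless something else is named; a barrier is counted from the separated molecules. Each member's transition state is the exo one; the endo paths are not compared here. On the direction, the blind forecast that the methyl member would have the lower barrier holds: the barrier in electronic energy above the separated molecules at ωB97M-V/def2-TZVP//B3LYP-D3(BJ)/def2-SVP in the gas phase for the fluoro member, 17.0 kcal/mol, is higher than that for the methyl member, 15.8 kcal/mol. The blind forecast of 2.0 kcal/mol for the gap by which the methyl member would lie below the other, both barriers taken in electronic energy above the separated molecules at ωB97M-V/def2-TZVP//B3LYP-D3(BJ)/def2-SVP in the gas phase, came out 0.8 kcal/mol too large, which counts as a hit. Between the two members, the barrier in electronic energy above the separated molecules at ωB97M-V/def2-TZVP//B3LYP-D3(BJ)/def2-SVP in the gas phase of the fluoro member lies 1.2 kcal/mol above that of the methyl member. For comparison, the barrier in electronic energy above the separated molecules at B3LYP-D3(BJ)/def2-SVP in the gas phase for the methyl member, 9.0 kcal/mol, is lower than that for the fluoro member, 10.6 kcal/mol.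

Next, open up the transition states. The charges are IAO charges and the bond orders are of Wiberg's kind, in the IAO basis, at B3LYP-D3(BJ)/def2-SVP. The transition state is early in both members. Take the two new bonds in the methyl member, where C8 is the end bonded to the group's carbon: C7-C2 at the transition state of the methyl member, 2.31 Å, is longer than C8-C5, 2.23 Å. There, at the transition state of the methyl member, C8-C5 and C7-C2 are about equally far along. Turning to the fluoro member, C8-C5 at the transition state of the fluoro member, 2.21 Å, is shorter than C7-C2, 2.30 Å. Across the pair, the two members are about the same in the C7-C2 distance, the C8-C5 distance, the charge on C7, the charge on C2 and the charge on C5, all at the transition state. At the far end of the step, the reaction energy in electronic energy between the separate, relaxed molecules of the two sides at ωB97M-V/def2-TZVP//B3LYP-D3(BJ)/def2-SVP in the gas phase for the methyl member, -46.0 kcal/mol, and that for the fluoro member, -45.1 kcal/mol, are about the same.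

One atom remains, C8 itself. In the calculation, the charge on C8 at the transition state of the methyl member, -0.24 e, is more positive than that at the transition state of the fluoro member, -0.29 e.

Which way does the charge on C8 go with the barrier in this pair?

In this pair the lower barrier in electronic energy above the separated molecules at ωB97M-V/def2-TZVP//B3LYP-D3(BJ)/def2-SVP in the gas phase goes with the less negative charge on C8 at the transition state.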